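`Fc1c(F)c(F)c([C@H:3]2[CH:8]=[CH:9][O:2]2)c(F)c1F`

Let us start with what we can read off the board. C3 carries one hydrogen and a pentafluorophenyl ring, whose five remaining ring positions all bear fluorine, and C3 is also bonded to O2. Next to it stands C8, which has a hydrogen and a double bond to C9. C9 has a hydrogen of its own and is bonded to O2. That makes a ring of four atoms, O2, C3, C8 and C9, with the aryl group on its one saturated carbon.

We write the whole change down: `Fc1c(F)c(F)c([C@H:3]2[CH:8]=[CH:9][O:2]2)c(F)c1F>>Fc1c(F)c(F)c(/[CH:3]=[CH:8]/[CH:9]=[O:2])c(F)c1F`.

The step drawn here, read from left to right, is a four-electron ring opening of a 2H-oxete.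

Now we compare the two sides bond by bond. The O2-C3 bond breaks. O2-C9 rises to a double bond, and so does C8-C3. C9-C8 drops to a single bond. Each bond of the drawn ring changes. On the right we have an open chain running from the aryl group through C3, C8 and C9 to O2, now the oxygen of an aldehyde group.

Our structures come from one source: the saddle point and the minima on both sides are optimised at B3LYP-D3(BJ)/def2-SVP, in the gas phase. How high does the saddle point stand above the ring? How much energy separates the two sides? And how far do those numbers differ when we keep these structures and change the level?

Barriers are counted from the reactant at its lowest located minimum; unless something else is named they are given in electronic energy, in the gas phase, at B3LYP-D3(BJ)/def2-SVP.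

For the step, the calculation finds a barrier of 18.6 kcal/mol in electronic energy above the reactant at its lowest located minimum at B3LYP-D3(BJ)/def2-SVP in the gas phase. Across the two sides we have a reaction energy of -34.2 kcal/mol in electronic energy between the separate, relaxed molecules of the two sides at B3LYP-D3(BJ)/def2-SVP in the gas phase.

Let us take the basis set next, with single points on these structures. The step now has a barrier of 16.5 kcal/mol in electronic energy above the reactant at its lowest located minimum at B3LYP-D3(BJ)/def2-TZVP//B3LYP-D3(BJ)/def2-SVP in the gas phase. For the two sides, these single points give a reaction energy of -35.5 kcal/mol in electronic energy between the separate, relaxed molecules of the two sides at B3LYP-D3(BJ)/def2-TZVP//B3LYP-D3(BJ)/def2-SVP in the gas phase. Set against B3LYP-D3(BJ)/def2-SVP, B3LYP-D3(BJ)/def2-TZVP//B3LYP-D3(BJ)/def2-SVP lowers the barrier, counted from the reactant at its lowest located minimum, by 2.0 kcal/mol, both in electronic energy in the gas phase.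

Now we change the functional and return to the basis set of the optimisation, again as single points. Here the step has a barrier of 22.2 kcal/mol in electronic energy above the reactant at its lowest located minimum at PBE0-D3(BJ)/def2-SVP//B3LYP-D3(BJ)/def2-SVP in the gas phase. The two sides are separated by a reaction energy of -29.3 kcal/mol in electronic energy between the separate, relaxed molecules of the two sides at PBE0-D3(BJ)/def2-SVP//B3LYP-D3(BJ)/def2-SVP in the gas phase. Set against B3LYP-D3(BJ)/def2-SVP, PBE0-D3(BJ)/def2-SVP//B3LYP-D3(BJ)/def2-SVP raises the barrier, counted from the reactant at its lowest located minimum, by 3.7 kcal/mol, both in electronic energy in the gas phase. Outside that comparison, for steps of this kind the more reliable ωB97M-V/def2-TZVP puts the reaction energy about 5 kcal/mol higher than B3LYP-D3(BJ)/def2-TZVP does, which would make it about -30 kcal/mol for this step. ωB97M-V/def2-TZVP also gives this step a barrier of 22.8 kcal/mol.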